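`O=[c:6]1[o:4][c:5](C2OCCO2)[n:3][s:9]1`

How far along its path does the saddle point of this step lie, and does the step go with the others of its class?

Let us start with what the structures show as drawn, before any number comes in. C6 carries a carbonyl oxygen outside the ring, and its two ring neighbours are O4 and S9. C5 carries the one substituent on the ring, a dioxolane ring joined through the carbon that stands between its two oxygens. That carbon also bears one hydrogen, and its two oxygens are each two bonds from C5. The ring neighbours of C5 are O4 and N3. N3 and S9 carry no group at all: each is bonded to its two ring neighbours and to nothing else. O4 is bonded to both C5 and C6.

Here is the whole reaction with the reacting atoms labelled: `O=[c:6]1[o:4][c:5](C2OCCO2)[n:3][s:9]1>>O=[C:6]=[O:4].C1COC([C:5]#[N+:3][S-:9])O1`.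

As drawn, from left to right, this step is a loss of carbon dioxide from a 1,3,4-oxathiazol-2-one to a nitrile sulfide.

Now take the step apart bond by bond. The drawn ring on the left has five atoms. Two bonds break, C5-O4 and S9-C6, and those two cuts open the ring and divide it into two molecules. One of them holds C6, O4 and the carbonyl oxygen, and it is `O=[C:6]=[O:4]`. O4 stays on C6, and C6-O4 rises to a double bond, so that C6 ends up with a double bond to each of its two oxygens. The other molecule is `[S-:9][N+:3]#[C:5]C1OCCO1`, a chain in which C5 is bonded to N3 and N3 to S9, with the dioxolane ring still on C5. C5-N3 is drawn there as a triple bond, N3 bears a formal positive charge and S9 a formal negative charge. No new bond forms between atoms that were apart in the reactant. The dioxolane ring is drawn the same on both sides of the arrow.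

The question for the path is then where the saddle point stands between the intact ring and the two separate molecules, and how C5-O4 and S9-C6 compare there.

Energies are electronic, at B3LYP-D3(BJ)/def2-SVP in the gas phase, counted from the minimum at the reactant end of the path; how far a bond has come means the share made of its change in Wiberg bond order between the path's two ends. This step's barrier is 36.1 kcal/mol and its reaction energy +11.0 kcal/mol. The saddle point has C5-O4 at 2.01 Å (bond order 0.28) and S9-C6 at 2.28 Å (bond order 0.47). There the two breaking bonds have come 64% of their way on the mean; in its class, 201 steps computed alike, the median is 62% and eight of ten lie between 61% and 63%: this step lies at the upper edge of that span, within a point of its end. Halved at the median of their reaction energies, +8.4 kcal/mol, these steps show a median of 62% at the saddle points of the less uphill half and of 62% in the other half: within a point of each other: in this class the two halves do not part; this step is of the more uphill half. The 154 classes computed alike, cut in three by their median reaction energies: in the most downhill third (-108.0 kcal/mol to -35.0 kcal/mol) the classes' saddle points lie at a median of 26%, in the middle third at 39%, in the third at the uphill end (-10.0 kcal/mol to +38.3 kcal/mol) at 51%; this step's class, at +8.4 kcal/mol, is of the last third; for related steps textbooks know this direction, the more downhill the earlier the saddle point, as the Hammond postulate. Over the steps of this step's class the bond in C5-O4's place is the further along at the saddle point in 100 of every 100, the one in S9-C6's place in 0; in 0 the two are level or no call can be made; in this step C5-O4 is the further along. Within one point of the median of this step's class: there lie eight of ten or more of its steps, and so much a next step of the class has to allow for. With the geometries unchanged, a better level, ωB97M-V/def2-TZVP, gives this step a barrier of 43.3 kcal/mol. ωB97M-V/def2-TZVP also gives this step a reaction energy of +19.2 kcal/mol, though it may overshoot there. At ωB97M-V/def2-TZVP the median reaction energy for this step's class would be about +17 kcal/mol in place of +8.4 kcal/mol.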